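What stands on the reacting atoms? The step as drawn is `Cl[C:1]([CH:5]=[CH2:7])=[CH2:3].Brc1ccc(C[CH:4]=[O:2])cc1>>Cl[C:1]1=[CH:5][CH2:7][C@@H:4](Cc2ccc(Br)cc2)[O:2][CH2:3]1`. In `[CH2:7]=[CH:5][C:1](=[CH2:3])Cl`, chlorine sits on C1; C1 is double-bonded to C3 and single-bonded to C5, and C5 is double-bonded to C7. In `[O:2]=[CH:4]Cc1ccc(Br)cc1`, C4 carries a hydrogen, a double bond to O2 and a methylene group leading to a benzene ring with bromine on it. Which bonds have to change? C7-C4 forms and C3-O2 forms. C5-C1 rises to a double bond. C7-C5 drops to a single bond, C1-C3 drops to a single bond and C4-O2 drops to a single bond. The product is a ring of six atoms with one oxygen in it.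

As drawn, from left to right, this step is a hetero-Diels-Alder reaction of a diene with a heterodienophile.

What might one expect before seeing any energy? The forecaster reasoned that an aldehyde without an activating group would be a reluctant partner. It thought that chlorine on an inner carbon would make the diene somewhat less electron-rich. The forecaster reasoned from these points to its estimate of the barrier. The forecaster argued that two pi bonds would be traded for two sigma bonds. It reasoned that a strong carbonyl pi bond would be given up for a relatively weak ring carbon-oxygen single bond, so the driving force should be clearly smaller than in an all-carbon cycloaddition.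

A sceptic asks which barrier is meant, and the terms must be fixed: here the level is ωB97M-V/def2-TZVP//B3LYP-D3(BJ)/def2-SVP in the gas phase, energies are told in electronic energy and a barrier is measured from the separated molecules, save where something else is named. The calculation finds a 24.7 kcal/mol barrier at ωB97M-V/def2-TZVP//B3LYP-D3(BJ)/def2-SVP in the gas phase, in electronic energy, above the separated molecules. The blind forecast of 29.0 kcal/mol for the barrier in electronic energy above the separated molecules at ωB97M-V/def2-TZVP//B3LYP-D3(BJ)/def2-SVP in the gas phase was 4.3 kcal/mol too high.

Is that bare number the whole story? The vibrational correction brings a 27.0 kcal/mol barrier at ωB97M-V/def2-TZVP//B3LYP-D3(BJ)/def2-SVP in the gas phase, in electronic energy with zero-point energy, above the separated molecules. Enthalpy gives a 26.0 kcal/mol barrier at ωB97M-V/def2-TZVP//B3LYP-D3(BJ)/def2-SVP in the gas phase, in enthalpy, above the separated molecules. The free energy of activation is the free energy of the saddle point minus that of the separated molecules, the quantity that enters a rate. Next comes a 40.7 kcal/mol barrier at ωB97M-V/def2-TZVP//B3LYP-D3(BJ)/def2-SVP in the gas phase, in free energy (harmonic, 1 atm), above the separated molecules. Handling the low modes another way yields a 41.7 kcal/mol barrier at ωB97M-V/def2-TZVP//B3LYP-D3(BJ)/def2-SVP in the gas phase, in free energy (low modes after Grimme, 1 atm), above the separated molecules. Does the standard state matter? Changing it yields a 38.8 kcal/mol barrier at ωB97M-V/def2-TZVP//B3LYP-D3(BJ)/def2-SVP in the gas phase, in free energy (harmonic, 1 M), above the separated molecules. Both choices at once yield a 39.8 kcal/mol barrier at ωB97M-V/def2-TZVP//B3LYP-D3(BJ)/def2-SVP in the gas phase, in free energy (low modes after Grimme, 1 M), above the separated molecules.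

What does the method do to fixed structures? Level after level on the same structures (the saddle point and the minima on both sides, from B3LYP-D3(BJ)/def2-SVP), the barrier in electronic energy above the separated molecules in the gas phase reads 17.7 kcal/mol at B3LYP-D3(BJ)/def2-SVP, 29.2 kcal/mol at B3LYP/6-31G(d), 25.2 kcal/mol at M06-2X/def2-TZVP and 24.7 kcal/mol at ωB97M-V/def2-TZVP. Two comparisons start from the geometry's own level. Going from B3LYP-D3(BJ)/def2-SVP to B3LYP/6-31G(d)//B3LYP-D3(BJ)/def2-SVP, in electronic energy in the gas phase, raises the barrier, counted from the separated molecules, by 11.5 kcal/mol. Likewise, going from B3LYP-D3(BJ)/def2-SVP to M06-2X/def2-TZVP//B3LYP-D3(BJ)/def2-SVP, in electronic energy in the gas phase, raises the barrier, counted from the separated molecules, by 7.5 kcal/mol.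

And a surrounding medium? The barrier, counted from the separated molecules, rises by 1.2 kcal/mol on the way from the gas phase into a conductor-like polarizable continuum model of toluene, at B3LYP-D3(BJ)/def2-SVP, in electronic energy, and the barrier, counted from the separated molecules, rises by 1.3 kcal/mol on the way from the gas phase into the SMD (solvation model based on density) continuum model of toluene, at B3LYP-D3(BJ)/def2-SVP, in electronic energy. Next, the barrier, counted from the separated molecules, rises by 2.1 kcal/mol on the way from the gas phase into a conductor-like polarizable continuum model of acetonitrile, at B3LYP-D3(BJ)/def2-SVP, in electronic energy, and the barrier, counted from the separated molecules, rises by 1.9 kcal/mol on the way from the gas phase into the SMD (solvation model based on density) continuum model of acetonitrile, at B3LYP-D3(BJ)/def2-SVP, in electronic energy.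

Where does the step lead? The reaction delivers a -29.8 kcal/mol reaction energy at ωB97M-V/def2-TZVP//B3LYP-D3(BJ)/def2-SVP in the gas phase, in electronic energy, between the separate, relaxed molecules of the two sides. The blind forecast of -20.0 kcal/mol for the reaction energy in electronic energy between the separate, relaxed molecules of the two sides at ωB97M-V/def2-TZVP//B3LYP-D3(BJ)/def2-SVP in the gas phase was 9.8 kcal/mol too high. The path shows a -19.8 kcal/mol reaction energy at ωB97M-V/def2-TZVP//B3LYP-D3(BJ)/def2-SVP in the gas phase, in electronic energy, between the minima at the two ends of the path. The same path shows a -18.4 kcal/mol reaction energy at B3LYP-D3(BJ)/def2-SVP in the gas phase, in electronic energy, between the minima at the two ends of the path.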